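Which bonds have to be made and broken in `Cl[C:1]#[N+:2][O-:9].CC(=O)[C:4]1=[CH:7]CCCC1>>CC(=O)[C@:4]12CCCC[C@H:7]1[O:9][N:2]=[C:1]2Cl`, and what stands on each side?

Two bonds have to be made, C1-C4 and O9-C7, and the drawing breaks none. As drawn, from left to right, this step is a 1,3-dipolar cycloaddition of a nitrile oxide to an alkene.

The left side holds two molecules. One is the nitrile oxide: C1 carries a chlorine atom and a triple bond to N2, and N2 carries O9, with a formal positive charge on N2 and a formal negative charge on O9. The other is a cyclohexene whose double bond joins C4 and C7. C4 bears an acetyl group, C7 bears one hydrogen, and the remaining four ring atoms are methylene groups.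

The right side holds one fused bicyclic molecule. Its new five-membered ring runs through C1, N2, O9, C7 and C4, and it shares the C4-C7 bond with the six-membered ring. C4-C7 drops to a single bond, and C1-N2 drops from a triple to a double bond. The formal charges are gone on this side. C4 is now bonded to C1, C7, the acetyl carbon and a ring methylene, and C7 to O9, C4, a ring methylene and its hydrogen.

All energies are electronic energies in the gas phase; only the level of the energy changes: the geometries are those of B3LYP-D3(BJ)/def2-SVP; each reaction energy is taken between the separate, relaxed molecules of the two sides. From B3LYP/def2-SVP to B3LYP-D3(BJ)/def2-SVP this step's reaction energy goes from -40.2 kcal/mol to -50.0 kcal/mol; that is a shift of -9.8 kcal/mol. Among the 1,539 steps counted for this class, the shift has a median of -7.3 kcal/mol, eight of ten from -8.8 kcal/mol to -5.9 kcal/mol; among those counted, this step lies under that span. For a further step in this class, its reaction energy at B3LYP/def2-SVP less 7.3 kcal/mol stands for the one at B3LYP-D3(BJ)/def2-SVP, usually to within 1.5 kcal/mol, that span's farthest reach from its median; it is the shift's spread that the margin measures: how near either level comes to the true value is another matter. On this step: -40.2 kcal/mol less 7.3 kcal/mol gives -47.5 kcal/mol, against -50.0 kcal/mol at B3LYP-D3(BJ)/def2-SVP, 2.5 kcal/mol away, outside the margin.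

How often such an estimate holds was counted on some computed cases of the class; for further cases it may hold less often.

With the geometries unchanged, a better level, ωB97M-V/def2-TZVP, gives this step a reaction energy of -57.0 kcal/mol.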